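`C=C[N:9]=[N+:3]=[N-:7].COC(C[C:4]#[CH:1])OC`

Two new bonds have to be made, N9-C4 and N7-C1, and you can read both off the reaction as drawn: `C=C[N:9]=[N+:3]=[N-:7].COC(C[C:4]#[CH:1])OC>>C=C[n:9]1[n:3][n:7][cH:1][c:4]1CC(OC)OC`. As drawn, from left to right, this step is a 1,3-dipolar cycloaddition of an azide to an alkyne. Partner A is `C=C[N:9]=[N+:3]=[N-:7]`, which bears N3, N7 and N9, and partner B is `[CH:1]#[C:4]CC(OC)OC`, which bears C1 and C4.

What sits on the reacting atoms? Look at N9 and you see the vinyl group. C1 carries a hydrogen, and C4 carries a methylene group that leads on to a carbon with two methoxy groups. The product holds a five-membered ring of three nitrogens and two carbons. The drawing shows you no bond that breaks outright.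

So what do you want to know? How far apart are the reacting ends at the saddle point, how far has each bond come, which partner gives electrons, and what does the bending cost?

Start with the geometry. The optimised saddle point has a single imaginary frequency of 385i cm-1 and lengths of 2.25 Å for N9-C4 and 2.13 Å for N7-C1 at the transition state. At the other end of the path you find N9-C4 at 1.37 Å at the product end of the path and N7-C1 at 1.37 Å.

To follow the bonds you need a measure: the charges are IAO charges and the bond orders are of Wiberg's kind, in the IAO basis, at B3LYP-D3(BJ)/def2-SVP. How far has each bond come? N9-C4 has made 20% of its change in bond order at the transition state, and N7-C1 has made 24% of its change in bond order. This is an early transition state, and the path runs in one stage. What about the bonds already present in the two partners? At the saddle point you have N3-N7 with a bond order of 2.11 at the transition state and C4-C1 with a bond order of 2.53.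

Which partner gives electrons? Partner B has given up 0.06 e of charge at the transition state, and partner A has taken up 0.06 e of charge at the transition state. Which pair of frontier orbitals stands closer? The gap from the HOMO of partner A to the LUMO of partner B at B3LYP-D3(BJ)/def2-SVP, 7.7 eV, is larger than the gap from the HOMO of partner B to the LUMO of partner A at B3LYP-D3(BJ)/def2-SVP, 6.2 eV.

Energies come next, and a convention comes with them: unless the sentence names something else, read every energy as electronic energy at ωB97X-D/def2-SVP on geometries from B3LYP-D3(BJ)/def2-SVP in the gas phase and every barrier as measured from the complex of the two partners. What does it cost to bend each partner into shape? The electronic distortion energy of partner B at B3LYP-D3(BJ)/def2-SVP in the gas phase, 7.3 kcal/mol, is smaller than that of partner A, 18.9 kcal/mol. Against that stands an electronic interaction energy of -12.6 kcal/mol between the two distorted partners at the transition state at B3LYP-D3(BJ)/def2-SVP in the gas phase.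

How high is the barrier, then? The calculation gives a barrier of 23.1 kcal/mol in electronic energy above the complex of the two partners at ωB97X-D/def2-SVP//B3LYP-D3(BJ)/def2-SVP in the gas phase. And where does the step end? Computed, it ends with a reaction energy of -73.8 kcal/mol in electronic energy between the minima at the two ends of the path at ωB97X-D/def2-SVP//B3LYP-D3(BJ)/def2-SVP in the gas phase. On the same geometries the more reliable ωB97M-V/def2-TZVP gives this step a reaction energy of -68.0 kcal/mol.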